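In `C[N:2]1[CH2:1]C(O)[CH2:4]1>>C[N+:2]1=[CH:4]C(O)[CH-:1]1.[H][H]`, H1-H4 has to be made, and C1-H1 and C4-H4 have to be broken. Sorted by what happens to the bonds, this step stands with steps that start from one molecule, from two public data sets, recomputed alike, in which likewise a hydrogen-hydrogen bond forms, two carbon-hydrogen bonds break and a carbon-nitrogen single bond becomes a double bond. In the steps of one class the same bonds change and the same ones share an atom; the members have at most 7 non-hydrogen atoms.

What is the starting molecule? It is a saturated ring of four atoms, `C[N:2]1[CH2:1]C(O)[CH2:4]1`, with N2 as its one nitrogen, bonded to both C1 and C4. N2 also carries a methyl group. The ring carbon between C1 and C4 carries a hydroxyl group.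

What sits at the carbons that lose hydrogen? C1 and C4 are methylene carbons, each bearing two hydrogens: H1 is one of the pair on C1, and H4 is one of the pair on C4. H1 and H4 leave as one molecule of dihydrogen, `[H][H]`. At the saddle point the reacting atoms form a ring of five atoms.

What is new in the ring, `C[N+:2]1=[CH:4]C(O)[CH-:1]1`? N2-C4 rises to a double bond, and N2 bears a formal positive charge. C4 bears one hydrogen, and C1 bears one hydrogen and a formal negative charge. The two formal charges stand on the bonded atoms N2 and C1, and the molecule as a whole is neutral.

Gas phase, electronic energies, barriers from the minimum at the reactant end of the path; the geometries come from B3LYP-D3(BJ)/def2-SVP.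

Between B3LYP/def2-SVP and B3LYP-D3(BJ)/def2-SVP this step's barrier moves by -1.1 kcal/mol: from 82.4 kcal/mol to 81.3 kcal/mol. The class's own record, 49 steps computed alike: a median move of -1.6 kcal/mol, eight of ten from -2.1 kcal/mol to -1.2 kcal/mol: this step lies over the upper end of that span. The barrier at B3LYP-D3(BJ)/def2-SVP of a next step computed alike is estimated by its barrier at B3LYP/def2-SVP with the class's median added, give or take 0.5 kcal/mol: in the class itself that held for eight of ten or more of the steps. On this step itself the barrier at B3LYP/def2-SVP lies 1.1 kcal/mol from the one at B3LYP-D3(BJ)/def2-SVP; the median added brings it to 80.8 kcal/mol, 0.5 kcal/mol away: within the allowance; the allowance is the greater distance from the median to an end of the span, so a step past the end nearer the median may still lie within it. This step is itself among the 49 steps counted.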